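Three bonds change in `Clc1cccc(C[C:8]#[CH:7])c1.C[B:4](Cl)[Cl:9]>>C[B:4](Cl)/[C:8](Cc1cccc(Cl)c1)=[CH:7]\[Cl:9]`: C8-B4 forms, C7-Cl9 forms and B4-Cl9 breaks. Boron keeps its methyl group and its other chlorine, C8 keeps its methylene link to the chlorophenyl ring, and the alkyne carbons C8 and C7 end up joined by a double bond. As drawn, from left to right, this step is a haloboration of an alkyne, boron and the halogen adding to one side over four centres.

How high is the saddle point of this step, and which of its several correct numbers is meant by the barrier? What does the answer depend on, the kind of energy or the place where the count begins? A convention is needed before any value: unless something else is named, barriers are counted from the separated molecules and given in electronic energy, in the gas phase, at ωB97M-V/def2-TZVP//B3LYP-D3(BJ)/def2-SVP. On that convention the calculation finds an 18.9 kcal/mol barrier in electronic energy above the separated molecules at ωB97M-V/def2-TZVP//B3LYP-D3(BJ)/def2-SVP in the gas phase.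

Now the kinds of energy, one by one. With zero-point energy included, the step carries a 19.9 kcal/mol barrier in electronic energy with zero-point energy above the separated molecules at ωB97M-V/def2-TZVP//B3LYP-D3(BJ)/def2-SVP in the gas phase. The enthalpy entry is a 19.4 kcal/mol barrier in enthalpy above the separated molecules at ωB97M-V/def2-TZVP//B3LYP-D3(BJ)/def2-SVP in the gas phase. The harmonic free energy brings a 33.5 kcal/mol barrier in free energy (harmonic, 1 atm) above the separated molecules at ωB97M-V/def2-TZVP//B3LYP-D3(BJ)/def2-SVP in the gas phase. The treatment of low modes after Grimme gives each vibration an entropy between that of a harmonic oscillator and that of a free rotor, nearer the rotor the softer the vibration, while zero-point energy and enthalpy stay harmonic. That treatment yields a 34.2 kcal/mol barrier in free energy (low modes after Grimme, 1 atm) above the separated molecules at ωB97M-V/def2-TZVP//B3LYP-D3(BJ)/def2-SVP in the gas phase. The molar standard state comes next, with a 31.6 kcal/mol barrier in free energy (harmonic, 1 M) above the separated molecules at ωB97M-V/def2-TZVP//B3LYP-D3(BJ)/def2-SVP in the gas phase. Its counterpart with the Grimme treatment is a 32.3 kcal/mol barrier in free energy (low modes after Grimme, 1 M) above the separated molecules at ωB97M-V/def2-TZVP//B3LYP-D3(BJ)/def2-SVP in the gas phase.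

From where is the barrier counted? The two partners also form a complex, and this minimum offers a second zero. Counting from it, the calculation arrives at a 24.0 kcal/mol barrier in electronic energy above the complex of the two partners at ωB97M-V/def2-TZVP//B3LYP-D3(BJ)/def2-SVP in the gas phase. The free-energy count from the same complex stands at a 26.1 kcal/mol barrier in free energy (low modes after Grimme, 1 atm) above the complex of the two partners at ωB97M-V/def2-TZVP//B3LYP-D3(BJ)/def2-SVP in the gas phase. How far apart do the two zeros lie with the double-zeta basis? Counted from the complex of the two partners the barrier in electronic energy at B3LYP-D3(BJ)/def2-SVP in the gas phase is 7.3 kcal/mol higher than counted from the separated molecules. The depth of the complex is no sharp number here: in a double-zeta basis close partners borrow each other's basis functions, and that lowers both the complex and the transition state by a few kcal/mol against the separated molecules.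

Where does the step lead? The path ends with a -10.4 kcal/mol reaction energy in electronic energy between the minima at the two ends of the path at B3LYP-D3(BJ)/def2-SVP in the gas phase. The step shows a -9.1 kcal/mol reaction energy in electronic energy between the minima at the two ends of the path at ωB97M-V/def2-TZVP//B3LYP-D3(BJ)/def2-SVP in the gas phase.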